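Which groups sit on or next to the reacting atoms? Read the reaction as drawn: `C[c:7]1[n:6][cH:3][cH:1][n:4][n:9]1.NC(=O)[CH:11]=[CH2:2]>>C[C@@:7]12[N:6]=[CH:3][C@@H:1]([N:4]=[N:9]1)[C@@H:11](C(N)=O)[CH2:2]2`.

The ring compound `C[c:7]1[n:6][cH:3][cH:1][n:4][n:9]1` has six ring atoms, three carbons and three nitrogens. Its one substituent is a methyl group on C7, and C7 stands between the two nitrogens N6 and N9. C3 and C1 each carry a hydrogen, and N4 sits next to C1. Three bonds separate C7 from C1, whichever way round the ring one counts. The other partner, `[CH2:2]=[CH:11]C(N)=O`, has a primary amide group on C11, and C2 is its methylene end.

Which bonds must form? The right-hand side is `C[C@@:7]12[CH2:2][C@H:11](C(N)=O)[C@@H:1]([CH:3]=[N:6]1)[N:4]=[N:9]2`. There C7 holds the methyl group, N6, N9 and C2, while C1 holds its hydrogen, C3, N4 and C11. So C7-C2 forms and C1-C11 forms, and the methylene end ends up on the carbon with the methyl group. The amide group stays on C11, which is now bonded to C1. No bond breaks in this step.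

What becomes of the ring? Its atoms all stay bonded in one cage, and C7 and C1 are the two bridgeheads. Three bridges of two atoms each link them: N6 and C3, N9 and N4, C2 and C11. N6-C3 and N9-N4 are drawn as double bonds, and every other bond in the cage is drawn single.

How high is the saddle point between these two ends?

Energies are electronic, at B3LYP-D3(BJ)/def2-SVP; the barrier is counted from the complex of the two partners; each number in a solvent rests on single points at the gas-phase geometries and is set against the gas phase; 0.5 kcal/mol or less counts as about the same. The calculation gives the step a barrier of 22.4 kcal/mol in the gas phase. In the conductor-like model acetonitrile raises the barrier by 0.4 kcal/mol and toluene raises it by 0.2 kcal/mol: both count as about the same as in the gas phase. In SMD acetonitrile raises the barrier by 1.2 kcal/mol and toluene raises it by 2.1 kcal/mol. The two continuum models part most for toluene: SMD gives a barrier 1.9 kcal/mol higher than the conductor-like model.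

Which atoms carry the charges of this step?

Charges are IAO charges. The labelled atoms are the ring atoms C7, N6, C3, C1, N4 and N9 of `C[c:7]1[n:6][cH:3][cH:1][n:4][n:9]1` and the two doubly bonded carbons C2 and C11 of `[CH2:2]=[CH:11]C(N)=O`; at them C7-C2 and C1-C11 form, C2-C11, C7-N9, N4-C1, C7-N6 and C3-C1 drop to single bonds, and N9-N4 and N6-C3 gain double-bond character. Signs aside, the labelled atoms bear about as much charge at the transition state as at the reactant end of the path. In every 100 steps computed alike whose labelled atoms bear about as much charge, signs aside, at the transition state, acetonitrile in the conductor-like model lowers the barrier in 51, raises it in 16 and leaves it about the same in 33: this step belongs to the 33 with about the same barrier; in SMD acetonitrile raises this step's barrier.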